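`C[Se@:6](=[O:7])[C:5](C)(C)[CH2:3]CC1CC1>>C[Se:6][OH:7].C[C:5](C)=[CH:3]CC1CC1`

`C[Se@:6](=[O:7])[C:5](C)(C)[CH2:3]CC(F)(F)F>>C[Se:6][OH:7].C[C:5](C)=[CH:3]CC(F)(F)F`

Read from left to right, both reactions drawn here are of one class: each is a selenoxide syn elimination.

One swap separates the two: the cyclopropyl member ends its chain in a cyclopropyl ring, and the trifluoromethyl member ends the same chain in a trifluoromethyl group. The rest of the drawing is shared, so I'll go through it once. Each reactant is a methyl selenoxide: Se6 carries a methyl group, O7 and C5. C5 is a quaternary carbon bearing two methyl groups and C3. C3 is a methylene carbon carrying H3, and its remaining neighbour is a second methylene, which holds the swapped group.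

Bond changes, the same in both members: H3-O7 forms, H3-C3 breaks, C5-Se6 breaks, Se6-O7 drops to a single bond, and C3-C5 rises to a double bond. Placement of the swap: no atom of the group gains or loses a bond, and the group is bonded to no reacting atom. The second methylene stands between it and C3.

Each member gives two products. One is methaneselenenic acid, the same molecule in both: Se6 keeps its methyl group and O7, and O7 now carries the former H3. The other is an alkene with its double bond between C5 and C3. C5 has the two methyl groups; C3 has one hydrogen and the methylene that holds the swapped group.

The numbers compared are electronic energies at B3LYP-D3(BJ)/def2-SVP; both media use one set of geometries, optimised in the gas phase; no lower barrier is named where the two lie within 1.0 kcal/mol; for either member a barrier is the height above the reactant at its lowest located minimum.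

For the cyclopropyl member the barrier in the gas phase is 15.8 kcal/mol, for the trifluoromethyl member it is 17.3 kcal/mol; the cyclopropyl member's is the lower by 1.5 kcal/mol.

The barriers in a conductor-like polarizable continuum model of acetonitrile are 18.3 kcal/mol for the cyclopropyl member and 19.0 kcal/mol for the trifluoromethyl member: 0.7 kcal/mol apart, and so too close to call.

The change from the gas phase to the conductor-like model of acetonitrile moves the cyclopropyl member's barrier by +2.5 kcal/mol and the trifluoromethyl member's by +1.7 kcal/mol; the gap between the two, counted as the trifluoromethyl member's barrier less the cyclopropyl member's, changes from +1.5 kcal/mol to +0.7 kcal/mol, by 0.8 kcal/mol.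

With 76 pairs of 74 reactions of this class counted, by size, the median move is 1.7 kcal/mol for a barrier and 0.6 kcal/mol for a gap, and eight gaps of ten move by 1.2 kcal/mol or less; the order that is called in the gas phase, in 50 pairs, stands in the conductor-like model of acetonitrile in 36, is turned round in none and is too close to call in 14; the class's count takes in this pair too.

Turning to a further pair of the class, the gap in the conductor-like model of acetonitrile is estimated as the gap in the gas phase, plus or minus 1.2 kcal/mol in eight cases of ten; against a gap's 0.6 kcal/mol, a barrier's own median move is 1.7 kcal/mol: twice as much or more; what is counted is what the change of medium does to a pair's gap, not the error of the continuum model.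

The gap of this pair moves by 0.8 kcal/mol, which lies within the 1.2 kcal/mol that covers eight cases of ten; the cyclopropyl member has the lower barrier in the gas phase; in the conductor-like model of acetonitrile the two are too close to call.

How often such an estimate holds was counted on some computed cases of the class; for further cases it may hold less often.

On the same geometries the more reliable ωB97M-V/def2-TZVP gives gas-phase barriers of 24.4 kcal/mol for the cyclopropyl member and 25.1 kcal/mol for the trifluoromethyl member.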